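`[CH:8]#[N+:6][NH-:3].CCOC[C:1]#[CH:2]`

Let us start with the ring on the board, the five reacting atoms at the saddle point: C8, N6, N3, C1 and C2. They come from this step: `[CH:8]#[N+:6][NH-:3].CCOC[C:1]#[CH:2]>>CCOC[c:1]1[nH:3][n:6][cH:8][cH:2]1`. On the left we read two partners. In `[CH:8]#[N+:6][NH-:3]` the chain runs C8, N6, N3, with C8-N6 drawn as a triple bond and N6-N3 joining the positive nitrogen to the negative one. In `[CH:2]#[C:1]COCC` C2-C1 is drawn as a triple bond at the end of the chain, and C1 carries the side chain with the ether oxygen. Two bonds form, C8-C2 and N3-C1, and on the right N3 keeps its hydrogen.

The step drawn here, read from left to right, is a 1,3-dipolar cycloaddition of a nitrile imine to an alkyne.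

The saddle point and the minima on both sides are optimised at B3LYP-D3(BJ)/def2-SVP, and every other level is a single point on those geometries. How high is the barrier at the level of the geometry? What does each other level give for this one saddle point? And how far does each stand from the geometry's own level?

Unless something else is named, barriers are counted from the separated molecules and given in electronic energy, in the gas phase, at B3LYP-D3(BJ)/def2-SVP. The geometry's own level gives a 4.4 kcal/mol barrier in electronic energy above the separated molecules at B3LYP-D3(BJ)/def2-SVP in the gas phase. Now we keep the functional of the optimisation and change the basis set. One single point gives a 3.0 kcal/mol barrier in electronic energy above the separated molecules at B3LYP-D3(BJ)/6-31G(d)//B3LYP-D3(BJ)/def2-SVP in the gas phase. The next gives a 6.6 kcal/mol barrier in electronic energy above the separated molecules at B3LYP-D3(BJ)/def2-TZVP//B3LYP-D3(BJ)/def2-SVP in the gas phase. Then we change the functional. The next entry is a 5.6 kcal/mol barrier in electronic energy above the separated molecules at M06-2X/6-31G(d)//B3LYP-D3(BJ)/def2-SVP in the gas phase. Two entries remain in the column. One of them is a 7.1 kcal/mol barrier in electronic energy above the separated molecules at ωB97X-D/def2-SVP//B3LYP-D3(BJ)/def2-SVP in the gas phase. The other is a 7.5 kcal/mol barrier in electronic energy above the separated molecules at ωB97M-V/def2-TZVP//B3LYP-D3(BJ)/def2-SVP in the gas phase.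

Now the other end of the step, with the levels in the same order. The geometry's own level has a reaction energy of -112.9 kcal/mol in electronic energy between the separate, relaxed molecules of the two sides at B3LYP-D3(BJ)/def2-SVP in the gas phase. The two basis-set single points give a reaction energy of -113.6 kcal/mol in electronic energy between the separate, relaxed molecules of the two sides at B3LYP-D3(BJ)/6-31G(d)//B3LYP-D3(BJ)/def2-SVP in the gas phase, and then a reaction energy of -104.4 kcal/mol in electronic energy between the separate, relaxed molecules of the two sides at B3LYP-D3(BJ)/def2-TZVP//B3LYP-D3(BJ)/def2-SVP in the gas phase. The next entry is a reaction energy of -119.2 kcal/mol in electronic energy between the separate, relaxed molecules of the two sides at M06-2X/6-31G(d)//B3LYP-D3(BJ)/def2-SVP in the gas phase. The column closes with a reaction energy of -121.5 kcal/mol in electronic energy between the separate, relaxed molecules of the two sides at ωB97X-D/def2-SVP//B3LYP-D3(BJ)/def2-SVP in the gas phase, and then a reaction energy of -113.6 kcal/mol in electronic energy between the separate, relaxed molecules of the two sides at ωB97M-V/def2-TZVP//B3LYP-D3(BJ)/def2-SVP in the gas phase.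

Back to the saddle point, where we write each barrier against the geometry's own level. We take the entries in the order of the column. For the opening entry, with B3LYP-D3(BJ)/def2-SVP as the reference, B3LYP-D3(BJ)/6-31G(d)//B3LYP-D3(BJ)/def2-SVP gives a barrier, counted from the separated molecules, that is 1.4 kcal/mol lower, in electronic energy in the gas phase. On the next line of the board, with B3LYP-D3(BJ)/def2-SVP as the reference, B3LYP-D3(BJ)/def2-TZVP//B3LYP-D3(BJ)/def2-SVP gives a barrier, counted from the separated molecules, that is 2.2 kcal/mol higher, in electronic energy in the gas phase. We move on to the change of functional. There, with B3LYP-D3(BJ)/def2-SVP as the reference, M06-2X/6-31G(d)//B3LYP-D3(BJ)/def2-SVP gives a barrier, counted from the separated molecules, that is 1.2 kcal/mol higher, in electronic energy in the gas phase. Two lines are left to write. On the first of them, with B3LYP-D3(BJ)/def2-SVP as the reference, ωB97X-D/def2-SVP//B3LYP-D3(BJ)/def2-SVP gives a barrier, counted from the separated molecules, that is 2.7 kcal/mol higher, in electronic energy in the gas phase. On the closing line, with B3LYP-D3(BJ)/def2-SVP as the reference, ωB97M-V/def2-TZVP//B3LYP-D3(BJ)/def2-SVP gives a barrier, counted from the separated molecules, that is 3.1 kcal/mol higher, in electronic energy in the gas phase.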